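Reading the groups off the drawing `C/[N+:5]([CH2-:2])=[CH:1]/C#N.COC(=O)[CH:4]=[CH2:3]>>COC(=O)[C@@H:4]1[CH2:2][N:5](C)[C@@H:1](C#N)[CH2:3]1`, a cyano group sits on C1, a methyl group sits on N5, and a methoxycarbonyl group sits on C4. The step drawn here, read from left to right, is a 1,3-dipolar cycloaddition of an azomethine ylide to an alkene.

The ylide `[CH2-:2]/[N+:5](C)=[CH:1]\C#N` is a three-atom chain of C1, N5 and C2. N5 carries the formal positive charge, C2 is a methylene end with the formal negative charge, and C1 has one hydrogen beside its cyano group. The alkene `[CH2:3]=[CH:4]C(=O)OC` is a methyl ester: C3 is its methylene end, and C4 has one hydrogen beside the ester group. The product `COC(=O)[C@H:4]1[CH2:3][C@H:1](C#N)[N:5](C)[CH2:2]1` is a single neutral molecule with a five-membered ring of four carbons and one nitrogen, running C1, N5, C2, C4, C3. Two bonds form: C1-C3 joins the cyano-bearing carbon to the alkene's methylene end, and C2-C4 joins the ylide's methylene end to the ester-bearing carbon. C3-C4 drops to a single bond. The double bond drawn between the nitrogen and the cyano-bearing carbon is gone on the product side, and the formal charges are gone with it. C1 and C4 are drawn as stereocentres in the product.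

A reaction energy is the difference between the separate, relaxed molecules of the two sides; all energies are electronic energies in the gas phase; the two levels differ in how the energy is computed, not in the structures: the geometries are those of B3LYP-D3(BJ)/def2-SVP. At B3LYP-D3(BJ)/def2-SVP this step's reaction energy is -56.1 kcal/mol; at ωB97M-V/def2-TZVP it is -63.3 kcal/mol, a shift of -7.2 kcal/mol. For this class (449 counted steps), the median shift is -6.9 kcal/mol and eight of ten fall between -8.5 kcal/mol and -5.0 kcal/mol; this step, one of those counted, lies inside that span. Given a further step of the class, the class's rule gives that step's reaction energy at ωB97M-V/def2-TZVP as the one at B3LYP-D3(BJ)/def2-SVP less 6.9 kcal/mol, give or take 1.9 kcal/mol, as far as that span reaches from the median; it is the shift's spread that the margin measures: how near either level comes to the true value is another matter. Worked on this step, -56.1 kcal/mol less 6.9 kcal/mol makes -63.0 kcal/mol; at ωB97M-V/def2-TZVP the calculation gives -63.3 kcal/mol, a gap of 0.3 kcal/mol, inside the margin.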